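As drawn in `C[BH-:6](C)[N+:5](c1cc(F)cc(F)c1)=[CH2:3]>>C[B:6](C)[N:5](c1cc(F)cc(F)c1)[CH3:3]`, boron B6 carries two methyl groups and the hydrogen H6 and is bonded to N5, with a negative formal charge on B6. N5 bears a positive formal charge, a phenyl ring with two fluorines, and a double bond to the methylene carbon C3. On the right, the former H6 is bonded to C3, which is now a methyl group on N5, and neither B6 nor N5 has a formal charge. The bond H6-C3 forms, B6-H6 breaks and C3-N5 drops to a single bond. The step drawn here, read from left to right, is a hydride shift from boron to carbon in the Lewis adduct of a borane and an imine. The step starts from the Lewis adduct of the borane and the imine, and the B-N bond stays; this calculation treats that adduct alone, in the gas phase.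

From the structures one would expect energy to be released as the charges on B6 and N5 vanish together. The forecaster reasoned that the new carbon-hydrogen bond and a boron-nitrogen pi interaction should pay for the bonds given up. It judged that the two fluorines would make the nitrogen a weaker donor and temper that gain. For the climb, one would expect a good electronic match between a hydridic H6 and an electrophilic C3. The forecaster expected the two methyl groups on boron to make H6 readier to leave. It reasoned that the cost should lie mostly in bending H6 around toward C3.

What the word barrier means has to be fixed before any number enters. Energies are given in electronic energy at ωB97M-V/def2-TZVP//B3LYP-D3(BJ)/def2-SVP in the gas phase, unless something else is named, and a barrier is counted from the reactant at its lowest located minimum. For this saddle point the calculation arrives at a barrier in electronic energy above the reactant at its lowest located minimum at ωB97M-V/def2-TZVP//B3LYP-D3(BJ)/def2-SVP in the gas phase that comes to 24.2 kcal/mol. On the height of the saddle point: the blind forecast of 9.0 kcal/mol for the barrier in electronic energy above the reactant at its lowest located minimum at ωB97M-V/def2-TZVP//B3LYP-D3(BJ)/def2-SVP in the gas phase was 15.2 kcal/mol too low.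

This bare electronic figure is the starting point for the other kinds of energy. Zero-point energy is the vibrational energy that a molecule retains even in its lowest vibrational state. With that term included, the quantity becomes a barrier in electronic energy with zero-point energy above the reactant at its lowest located minimum at ωB97M-V/def2-TZVP//B3LYP-D3(BJ)/def2-SVP in the gas phase that comes to 22.5 kcal/mol. Going from electronic energy to electronic energy with zero-point energy at B3LYP-D3(BJ)/def2-SVP in the gas phase lowers the barrier, counted from the reactant at its lowest located minimum, by 1.7 kcal/mol. The enthalpy counterpart is a barrier in enthalpy above the reactant at its lowest located minimum at ωB97M-V/def2-TZVP//B3LYP-D3(BJ)/def2-SVP in the gas phase that comes to 22.6 kcal/mol. Going from electronic energy to enthalpy at B3LYP-D3(BJ)/def2-SVP in the gas phase lowers the barrier, counted from the reactant at its lowest located minimum, by 1.6 kcal/mol. Free energy brings a barrier in free energy (harmonic, 1 atm) above the reactant at its lowest located minimum at ωB97M-V/def2-TZVP//B3LYP-D3(BJ)/def2-SVP in the gas phase that comes to 22.2 kcal/mol. Going from electronic energy to free energy (harmonic, 1 atm) at B3LYP-D3(BJ)/def2-SVP in the gas phase lowers the barrier, counted from the reactant at its lowest located minimum, by 2.0 kcal/mol. With the low modes treated after Grimme, the figure reads as a barrier in free energy (low modes after Grimme, 1 atm) above the reactant at its lowest located minimum at ωB97M-V/def2-TZVP//B3LYP-D3(BJ)/def2-SVP in the gas phase that comes to 22.3 kcal/mol. A change of standard state in the harmonic treatment yields a barrier in free energy (harmonic, 1 M) above the reactant at its lowest located minimum at ωB97M-V/def2-TZVP//B3LYP-D3(BJ)/def2-SVP in the gas phase that comes to 22.2 kcal/mol. The final combination, Grimme's low modes with that standard state, stands at a barrier in free energy (low modes after Grimme, 1 M) above the reactant at its lowest located minimum at ωB97M-V/def2-TZVP//B3LYP-D3(BJ)/def2-SVP in the gas phase that comes to 22.3 kcal/mol. Going from electronic energy to free energy (low modes after Grimme, 1 M) at B3LYP-D3(BJ)/def2-SVP in the gas phase lowers the barrier, counted from the reactant at its lowest located minimum, by 1.9 kcal/mol.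

The kind of energy now stays fixed, and the method varies on unchanged geometries. On the geometries optimised at B3LYP-D3(BJ)/def2-SVP, the saddle point's and those of the minima on both sides, the barrier in electronic energy above the reactant at its lowest located minimum in the gas phase comes to 24.0 kcal/mol at B3LYP-D3(BJ)/def2-SVP, 24.3 kcal/mol at B3LYP/6-31G(d), 24.1 kcal/mol at B3LYP-D3(BJ)/def2-TZVP, 24.6 kcal/mol at ωB97X-D/def2-SVP and 24.2 kcal/mol at ωB97M-V/def2-TZVP. Each alternative can also be set against the level of the geometries. First, going from B3LYP-D3(BJ)/def2-SVP to B3LYP/6-31G(d)//B3LYP-D3(BJ)/def2-SVP, in electronic energy in the gas phase, moves the barrier, counted from the reactant at its lowest located minimum, by 0.3 kcal/mol, which counts as about the same. Next, going from B3LYP-D3(BJ)/def2-SVP to B3LYP-D3(BJ)/def2-TZVP//B3LYP-D3(BJ)/def2-SVP, in electronic energy in the gas phase, moves the barrier, counted from the reactant at its lowest located minimum, by 0.1 kcal/mol, which counts as about the same. Then, going from B3LYP-D3(BJ)/def2-SVP to ωB97X-D/def2-SVP//B3LYP-D3(BJ)/def2-SVP, in electronic energy in the gas phase, moves the barrier, counted from the reactant at its lowest located minimum, by 0.6 kcal/mol, which counts as about the same.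

The step leads on to the aminoborane product. The first end-to-end figure is a -40.2 kcal/mol reaction energy in electronic energy between the minima at the two ends of the path at B3LYP-D3(BJ)/def2-SVP in the gas phase. The second is a -40.2 kcal/mol reaction energy in electronic energy between the minima at the two ends of the path at ωB97M-V/def2-TZVP//B3LYP-D3(BJ)/def2-SVP in the gas phase. The third is a -39.2 kcal/mol reaction energy in electronic energy between the separate, relaxed molecules of the two sides at ωB97M-V/def2-TZVP//B3LYP-D3(BJ)/def2-SVP in the gas phase. The blind forecast of -42.0 kcal/mol for the reaction energy in electronic energy between the separate, relaxed molecules of the two sides at ωB97M-V/def2-TZVP//B3LYP-D3(BJ)/def2-SVP in the gas phase was 2.8 kcal/mol too low.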